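Let me start with the drawing: `[OH+]=C(/[CH:7]=[CH:2]/F)/[CH:5]=[CH:4]/F>>OC1=[CH:5][C@H:4](F)[C@@H:2](F)[CH+:7]1`. C2 and C4 each carry one fluorine and one hydrogen. C7 and C5 each carry one hydrogen and bond to the central carbon. That central carbon bears the oxygen with its formal positive charge. The step drawn here, read from left to right, is a Nazarov cyclisation.

Now I sort the bonds. C2-C4 is the new bond. The product holds a five-membered ring. C2-C7 drops to a single bond. C5-C4 drops to a single bond as well, and so does the carbon-oxygen bond, while the bond from the central carbon to C5 rises to a double bond. In the product, the formal positive charge stands on C7.

That leaves my questions. How close are C2 and C4 at the saddle point? How far has the new bond come there? What charge do the two fluorine-bearing carbons carry on the way? How high is the climb, and where does the step end?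

I take the distance first. The optimised structure shows a C2-C4 distance of 1.92 Å at the transition state, against a C2-C4 distance of 1.59 Å at the product end of the path. The saddle point has a single imaginary frequency of 370i cm-1.

Next I turn to the bond orders. Bond orders are Wiberg bond orders in the IAO basis and charges are IAO charges, at B3LYP-D3(BJ)/def2-SVP. I find C2-C4 with a bond order of 0.50 at the transition state, C2-C7 with a bond order of 1.27 and C5-C4 with a bond order of 1.29. C2-C4 has covered 58% of the way to its product bond order. The transition state is central. The path runs in one stage.

Now the charges at the two reacting carbons. The calculation places 0.29 e on C2 at the reactant end of the path and then 0.22 e on C2 at the transition state. At the partner carbon I find 0.29 e on C4 at the reactant end of the path and then 0.22 e on C4 at the transition state.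

On to the height. The level is M06-2X/def2-TZVP//B3LYP-D3(BJ)/def2-SVP in the gas phase and the energies are given in electronic energy, unless something else is named; a barrier is counted from the minimum at the reactant end of the path. The climb comes out as a 22.6 kcal/mol barrier in electronic energy above the minimum at the reactant end of the path at M06-2X/def2-TZVP//B3LYP-D3(BJ)/def2-SVP in the gas phase. For the end of the step, I read an 18.3 kcal/mol reaction energy in electronic energy between the minima at the two ends of the path at M06-2X/def2-TZVP//B3LYP-D3(BJ)/def2-SVP in the gas phase.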